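`CC(C)C[C:7](=[CH2:1])[CH2:2][O:3][C:9](C(F)(F)F)=[NH:4]`

The ring to watch has six atoms, C1, C7, C2, O3, C9 and N4, in this reaction: `CC(C)C[C:7](=[CH2:1])[CH2:2][O:3][C:9](C(F)(F)F)=[NH:4]>>CC(C)C[C:7]([CH2:1][NH:4][C:9](C(F)(F)F)=[O:3])=[CH2:2]`. The starting material is an allyl imidate. Its allyl part runs from the methylene end C1, through the middle carbon C7, to the methylene carbon C2, with the double bond between C1 and C7. C2 carries O3, and O3 leads on to C9, the imidate carbon, which is double-bonded to N4. As drawn, C7 bears an isobutyl group, C9 bears a trifluoromethyl group, and N4 bears one hydrogen. In the rearrangement, the imidate nitrogen joins the far end of the allyl part: N4-C1 forms and O3-C2 breaks. On the imidate side, C9-O3 rises to a double bond and N4-C9 drops to a single bond. On the allyl side, C2-C7 rises to a double bond and C7-C1 drops to a single bond. The product is an amide: C9 is now a carbonyl carbon, N4 is an amide nitrogen, and C2 is the new methylene end of the alkene.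

33 reactions that we have computed ourselves make up a card (the numbers of one class's reactions, counted together) of this reaction's class: each is, as drawn, a [3,3]-sigmatropic rearrangement of an allylic imidate to an amide (the Overman type); they all start from an allyl trifluoroacetimidate with a group on the middle carbon, or an (E) or (Z) group on the far end carbon of the allyl part, or an allyl trichloroacetimidate with an (E) group on the far end carbon of the allyl part; of each the card counts the path that passes through a chair-shaped saddle point. Electronic energies throughout, at ωB97M-V/def2-TZVP//B3LYP-D3(BJ)/def2-SVP in the gas phase; barriers are measured from the minimum at the reactant end of the path. The card's barriers have a median of 34.1 kcal/mol; eight of ten lie between 27.9 kcal/mol and 38.6 kcal/mol. On its own members, one left out at a time, the card's estimate errs by 3.8 kcal/mol on the mean and stays within two kcal/mol for 33% of them. Estimated from the other members alone, this reaction's barrier is 33.8 kcal/mol. This reaction's calculated barrier is 37.6 kcal/mol. Among the card's barriers this one lies inside the span that holds eight of ten. At 3.8 kcal/mol too low, the estimate's miss is about as large as the card's mean error of 3.8 kcal/mol. At the saddle point, N4-C1 measures 2.18 Å to 2.26 Å in eight of ten of the card's reactions, 2.22 Å by the card's estimate and 2.21 Å in the calculation; O3-C2 measures 1.96 Å to 2.05 Å in eight of ten of the card's reactions, 2.01 Å by the card's estimate and 2.01 Å in the calculation.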